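Question: which bonds have to be made and broken in `[CH:4]#[N+:6][S-:3].c1coc([CH:9]=[O:8])n1>>c1coc([C@@H:9]2[S:3][N:6]=[CH:4][O:8]2)n1`, what is each molecule on the two sides, and what sits at the reacting atoms?

The step drawn here, read from left to right, is a 1,3-dipolar cycloaddition of a nitrile sulfide to a carbonyl group.

Two bonds have to be made, C4-O8 and S3-C9. The atoms of each other changed bond stay bonded: C4-N6 is a triple bond on the left and a double bond on the right, and O8-C9 drops to a single bond. The nitrile sulfide `[CH:4]#[N+:6][S-:3]` is a chain of three heavy atoms, with C4 at one end, S3 at the other and N6 in the middle. N6 carries the formal positive charge and S3 the formal negative charge, and C4 bears one hydrogen. Its partner `[O:8]=[CH:9]c1ncco1` is an aldehyde, in which C9 is the carbonyl carbon and O8 the carbonyl oxygen. C9 bears one hydrogen and an oxazole ring, joined through the ring carbon that stands between the ring oxygen and the ring nitrogen. The product `[CH:4]1=[N:6][S:3][C@@H:9](c2ncco2)[O:8]1` is a single molecule without formal charges, and its new five-membered ring runs O8, C4, N6, S3, C9. In that ring C9 is a stereocentre, drawn with one configuration.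

The class is one in which two molecules become one; geometries, harmonic frequencies and energies are all computed at B3LYP-D3(BJ)/def2-SVP in the gas phase; both reaction energies are differences between the separate, relaxed molecules of the two sides, product side less reactant side; each species counts as an ideal gas at 1 atm, 298.15 K. A correction of +15.8 kcal/mol leads from this step's reaction energy of -33.8 kcal/mol in electronic energy to -18.0 kcal/mol in free energy. By itself the entropy term is +12.7 kcal/mol: of two molecules' translation and rotation only one molecule's is left in the product; zero-point energy and thermal enthalpy make up the other +3.1 kcal/mol of the correction. For the 22,021 computed steps of whatever class in which two molecules become one, the largest with 28 non-hydrogen atoms, the middle one of the corrections is +18.1 kcal/mol; four in five stay between +16.1 kcal/mol and +19.7 kcal/mol; a step of an unknown class can go by this: add 18.1 kcal/mol to its electronic reaction energy, give or take 2.0 kcal/mol. That margin comes from the classes counted, most of them cycloadditions, and does not hold for every class: many steps that join two molecules add only about 15 kcal/mol. Counting this class alone, 63 steps give a median correction of +17.1 kcal/mol, four in five between +15.7 kcal/mol and +18.1 kcal/mol; this step lies inside that range. Knowing the class sharpens the estimate: add 17.1 kcal/mol to the electronic reaction energy of a further step to reach the one in free energy, margin 1.4 kcal/mol, as far as that range reaches from the median; both margins are on the correction between the two kinds of energy, neither on the level's own error. This step by the coarser rule: -15.7 kcal/mol, against -18.0 kcal/mol from the calculation, a gap of 2.3 kcal/mol, outside that rule's margin of 2.0 kcal/mol. The class's rule, worked likewise: -33.8 kcal/mol plus 17.1 kcal/mol gives -16.7 kcal/mol, 1.3 kcal/mol from the computed -18.0 kcal/mol, inside the class's margin of 1.4 kcal/mol; here the class's rule comes nearer. B3LYP-D3(BJ)/def2-SVP puts this step's electronic reaction energy too high: on the same geometries ωB97M-V/def2-TZVP gives -41.9 kcal/mol.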